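`C[C@@]1(C(F)(F)F)C[C@:4]2(C)[N:6]=[CH:3][C@H:5]1[N:2]=[N:9]2`

C4 carries a methyl group, and its other neighbours are the imine nitrogen N6, a ring methylene carbon and N9 of the azo bridge. C5 carries a single hydrogen. Its neighbours are the imine carbon C3, N2 at the other end of the azo bridge, and a quaternary carbon that bears a methyl group and the trifluoromethyl group. The azo bridge spans C4 and C5, so the reactant `C[C@@:4]12C[C@@](C)(C(F)(F)F)[C@@H:5]([CH:3]=[N:6]1)[N:2]=[N:9]2` is bicyclic. On the other side of the arrow stand `C[C:4]1=[N:6][CH:3]=[CH:5][C@](C)(C(F)(F)F)C1` and dinitrogen, `[N:2]#[N:9]`. The drawn organic product keeps a six-membered ring that holds one nitrogen atom. In the drawn structures, C4-N9 breaks and N2-C5 breaks, and these two losses free the nitrogen pair from the ring system. N9-N2 rises to a triple bond. C4-N6 rises to a double bond, C5-C3 rises to a double bond, and C3-N6 drops to a single bond.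

As drawn, from left to right, this step is a retro-Diels-Alder loss of dinitrogen from the bicyclic adduct of an azine and an alkene.

The forecaster pictured the whole change running through a single transition state. No intermediate was expected between the two ends. The forecaster judged the two breaking bonds to be inequivalent. It reasoned that a developing electron deficiency or radical character at C4 would be stabilised by the methyl group and by the lone pair of N6. C5 should receive no such stabilisation from its neighbour bearing the trifluoromethyl group. The forecaster thought that this group would also stiffen the bridge. The forecaster concluded that C4-N9 would run ahead of N2-C5.

The position of the transition state was weighed next. The forecaster reasoned that the strong driving force would favour a transition state before the midpoint. It also reasoned that C4 and C5 would have to rehybridise appreciably before the new double bonds formed. The forecaster concluded that the transition state would be central.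

For the barrier, the forecaster expected a cost for contracting N2-N9 and for weakening two carbon-nitrogen bonds. It thought that the new conjugation would repay this cost only later. It expected the stabilisation at C4 to trim the barrier somewhat.

The path itself comes next. The level is B3LYP-D3(BJ)/def2-SVP in the gas phase and the energies are given in electronic energy, unless something else is named; a barrier is counted from the minimum at the reactant end of the path. Bond orders are Wiberg bond orders in the IAO basis. In the azo bridge, at 2% of the stretch of the path in which the bonds change the electronic energy at B3LYP-D3(BJ)/def2-SVP in the gas phase is 1.6 kcal/mol above the minimum at the reactant end of the path, with C4-N9 at 1.57 Å (bond order 0.85), N2-C5 at 1.59 Å (0.87).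

Where along this stretch does the summit stand? The transition state lies at 26% of the stretch of the path in which the bonds change. As to its position, the blind forecast that the transition state would be central does not hold: judged by how far the bond changes have come, the transition state is early. The climb to that summit comes out as a 7.0 kcal/mol barrier in electronic energy above the minimum at the reactant end of the path at B3LYP-D3(BJ)/def2-SVP in the gas phase. Beside it stands a 10.4 kcal/mol barrier in electronic energy above the minimum at the reactant end of the path at ωB97M-V/def2-TZVP//B3LYP-D3(BJ)/def2-SVP in the gas phase. The blind forecast of 31.0 kcal/mol for the barrier in electronic energy above the minimum at the reactant end of the path at B3LYP-D3(BJ)/def2-SVP in the gas phase was 24.0 kcal/mol too high.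

What do the two breaking bonds look like at the summit? At the transition state, N2-C5 and C4-N9 are about equally far along. C4-N9 is half changed at 33% of the stretch of the path in which the bonds change, and N2-C5 is half changed at 33% of that stretch. Concerning the sequence, the blind forecast that C4-N9 would change before N2-C5 along the path does not hold: along the path N2-C5 and C4-N9 change together. The forecast that the path would run in one stage holds: the path runs in one stage.

The same two bonds remain the ones to read on the far side of the summit. Past the transition state, at 74% of the stretch of the path in which the bonds change the electronic energy at B3LYP-D3(BJ)/def2-SVP in the gas phase is 12.7 kcal/mol below the minimum at the reactant end of the path, with C4-N9 at 2.30 Å (bond order 0.10), N2-C5 at 2.32 Å (0.11).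

The point at 74% of that stretch is not the path's end: its energy stands 23.3 kcal/mol above the minimum at the product end of the path. The calculation finds a reaction energy in electronic energy between the minima at the two ends of the path at B3LYP-D3(BJ)/def2-SVP in the gas phase that comes to -36.0 kcal/mol.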